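Which bonds have to be made and broken, and between which atoms, when `COC(=O)[c:11]1[n:10][n:2][cH:4][n:7][n:5]1.CO[C:3]#[CH:6]>>COC(=O)[C@@:11]12[N:10]=[N:2][C@@H:4]([N:7]=[N:5]1)[CH:6]=[C:3]2OC` is read from left to right? The step drawn here, read from left to right, is a Diels-Alder reaction of an azine with an alkyne. C11-C3 and C4-C6 have to be made; both are new on the product side, and no pair of atoms bonded on the left stands apart on the right. The azine is a six-membered ring of four nitrogens and two carbons, in the order C11, N10, N2, C4, N7, N5. C11 carries a methyl ester group and C4 a hydrogen. The alkyne is methoxyacetylene: C3 carries the methoxy group, C6 carries a hydrogen, and C3-C6 is the triple bond. The product is a single bicyclic molecule with C11 and C4 as bridgeheads, linked by three bridges of two atoms each: N10 and N2, N5 and N7, C3 and C6. In it, C3-C6 is a double bond. N10-N2 rises to a double bond, and so does N5-N7. C11-N10, C11-N5, N2-C4 and N7-C4 each drop to a single bond. The neighbours of C11 in the product are the ester carbon, N10, N5 and C3; those of C4 are its hydrogen, N2, N7 and C6. One set of geometries, optimised at B3LYP-D3(BJ)/def2-SVP, serves both levels; by reaction energy is meant the difference between the separate, relaxed molecules of the two sides; all energies are electronic energies in the gas phase. The reaction energy of this step is -41.4 kcal/mol at B3LYP/def2-SVP, -49.7 kcal/mol at B3LYP-D3(BJ)/def2-SVP; that is a shift of -8.3 kcal/mol. Over 182 counted steps of this class, the same change of level shifts the reaction energy by -8.8 kcal/mol in the median, by -11.0 kcal/mol to -6.9 kcal/mol in eight of ten; this step, one of those counted, lies inside that span. As to a further step of the class, take 8.8 kcal/mol off the value at B3LYP/def2-SVP, and the result estimates that step's reaction energy at B3LYP-D3(BJ)/def2-SVP, allowing 2.2 kcal/mol (how far that span reaches from its median); what the margin covers is the shift's spread among the counted steps, not the error of either level. On this step: -41.4 kcal/mol less 8.8 kcal/mol gives -50.2 kcal/mol; the value computed at B3LYP-D3(BJ)/def2-SVP is -49.7 kcal/mol; the difference, 0.5 kcal/mol, is inside the margin; if the 8.8 kcal/mol is left out, the gap comes to 8.3 kcal/mol.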